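The question is what barrier and what transition state belong to the step in which `C=[CH:8][CH3:4]` hands two hydrogens to `[H]/N=C\[C:9]#[CH:3]`, giving `C=C=C` and `[H]/N=C\C=C`. The forecaster could see the structures, the bonds that change, the level, the medium and what was asked, and it could see no number of the calculation. It had no energy, no length, no bond order and no charge to go on.

Partner A is `C=[CH:8][CH3:4]`, which bears C4, H4, H8 and C8, and partner B is `[H]/N=C\[C:9]#[CH:3]`, which bears C3 and C9. In partner A, C4 is the methyl carbon and C8 is the central carbon of the double bond, with H4 on C4 and H8 on C8. In partner B, C9 is the alkyne carbon that carries the imine group and C3 is the terminal alkyne carbon. H4 moves from C4 to C3, and H8 moves from C8 to C9. So C4-H4 and C8-H8 break, while H4-C3 and H8-C9 form. C4-C8 rises to a double bond, and C9-C3, drawn as a triple bond in partner B, is drawn as a double bond in the product. The reacting atoms C3, C9, H8, C8, C4 and H4 form a ring of six atoms at the transition state.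

From these structures the forecaster pictured a concerted double hydrogen transfer with partner A as the hydrogen giver. The forecaster reasoned that partner A would have to give up a strong methyl hydrogen and an even stronger vinylic hydrogen, though it was mistaken to call the methyl hydrogen strong, since that one is allylic and relatively weakly bound. It thought that losing the vinylic hydrogen in one concerted event would be the dearest part of the climb. It expected the new carbon-hydrogen bonds on partner B to recover part of that cost. It judged that the whole step would be near level or mildly uphill. The forecaster inferred a value for the barrier from these costs. It reasoned that the transition state would be central, since the hydrogen on C8 would be the harder one to remove and the step would lack a strong downhill push. The forecaster expected C4-H4 to be stretched at the transition state. It expected H8-C9 to be clearly forming and still longer than a finished carbon-hydrogen bond.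

Unless something else is named, an energy here is an electronic energy at M06-2X/def2-TZVP on geometries from B3LYP-D3(BJ)/def2-SVP in the gas phase, and a barrier is counted from the separated molecules. One value for the climb is a barrier in electronic energy above the separated molecules at B3LYP-D3(BJ)/def2-SVP in the gas phase that comes to 45.7 kcal/mol. The calculation then arrives at a barrier in electronic energy above the separated molecules at M06-2X/def2-TZVP//B3LYP-D3(BJ)/def2-SVP in the gas phase that comes to 55.8 kcal/mol. The blind forecast of 55.0 kcal/mol for the barrier in electronic energy above the separated molecules at M06-2X/def2-TZVP//B3LYP-D3(BJ)/def2-SVP in the gas phase was 0.8 kcal/mol too low, which counts as a hit.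

What does the saddle point ask of each partner? The electronic distortion energy of partner A at B3LYP-D3(BJ)/def2-SVP in the gas phase, 53.0 kcal/mol, is larger than that of partner B, 21.8 kcal/mol. Beside these distortion costs stands an electronic interaction energy of -29.2 kcal/mol between the two distorted partners at the transition state at B3LYP-D3(BJ)/def2-SVP in the gas phase. Which orbital pairing do the two partners offer? Partner A brings the HOMO of partner A at -7.0 eV at B3LYP-D3(BJ)/def2-SVP, and partner B brings the LUMO of partner B at -1.6 eV at B3LYP-D3(BJ)/def2-SVP. Between the two partners, the gap from the HOMO of partner B to the LUMO of partner A at B3LYP-D3(BJ)/def2-SVP, 8.1 eV, is larger than the gap from the HOMO of partner A to the LUMO of partner B at B3LYP-D3(BJ)/def2-SVP, 5.4 eV.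

Now to the geometry of the ring. On the methyl carbon, the path opens with C4-H4 at 1.10 Å at the reactant end of the path, and the saddle point carries C4-H4 at 1.47 Å at the transition state. The forecast of 1.40 Å for C4-H4 was 0.07 Å too short, which counts as a hit. At C9 the calculation has H8-C9 at 1.09 Å at the product end of the path, set against H8-C9 at 1.47 Å at the transition state. The forecast of 1.45 Å for H8-C9 was 0.02 Å too short, which counts as a hit. For the remaining pair, H4-C3 at the transition state, 1.28 Å, and C8-H8, 1.26 Å, are about the same. Within partner A, C8-H8 at the transition state, 1.26 Å, is shorter than C4-H4, 1.47 Å.

Charges are IAO charges and bond orders are Wiberg bond orders in the IAO basis, at B3LYP-D3(BJ)/def2-SVP. For H4, C4-H4 has covered 59% of the way to its product bond order at the transition state, and H4-C3 has covered 59% of the way to its product bond order. For H8, C8-H8 has covered 40% of the way to its product bond order, and H8-C9 has covered 37% of the way to its product bond order. The carbon skeleton shows a bond order of 1.32 for C4-C8 and a bond order of 2.23 for C9-C3. On the charges, the calculation has C3 with a charge of -0.19 e at the reactant end of the path, beside C3 with a charge of -0.25 e at the transition state. The methyl carbon appears as C4 with a charge of -0.39 e at the reactant end of the path, beside C4 with a charge of -0.33 e at the transition state. The path has a single stage. Across the ring, the saddle point has a synchronicity of 0.86 at the transition state, and the four forming and breaking bonds have made 49% of their change in bond order on average at the transition state. The blind forecast that the transition state would be central holds: the saddle point is central.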